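`[CH:3]#[N+:6][S-:1].CO[C:8]1=[CH:4]CCC1=O>>CO[C@:8]12C(=O)CC[C@H:4]1[S:1][N:6]=[CH:3]2`

`C[C:3]#[N+:6][S-:1].CO[C:8]1=[CH:4]CCC1=O>>CO[C@@:8]12C(=O)CC[C@@H:4]1[S:1][N:6]=[C:3]2C`

As drawn, from left to right, either reaction is a 1,3-dipolar cycloaddition of a nitrile sulfide to an alkene.

The single change between the two structures is the group on C3: a hydrogen atom in the hydrogen member, a methyl group in the methyl member. C3 is the carbon end of the nitrile sulfide, joined by a triple bond to N6, which carries the positive formal charge and is bonded to S1, which carries the negative one. The changed group stands directly on an atom that gains a bond. The partner is the same in both members: a cyclopentenone whose ring carbon C8 bears a methoxy group and lies next to the ketone carbonyl carbon, and whose ring double bond C8-C4 ends at C4, a carbon with one hydrogen. Two bonds form in each member: C3-C8 and S1-C4. C8-C4 drops to a single bond, and C3-N6 is drawn as a double bond in the product. Each product is a fused bicycle in which a new five-membered ring of S1, N6, C3, C8 and C4 shares C8-C4 with the cyclopentanone ring. C8 and C4 are stereocentres there; the methoxy group stays on C8, and the hydrogen atom or methyl group stays on C3.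

The zero of both barriers is the separated molecules; the kind of energy and the medium stay the same throughout: electronic energy, in the gas phase; two barriers that lie 1.0 kcal/mol or less apart count as too close to call; both levels are asked on one set of geometries, optimised at B3LYP-D3(BJ)/def2-SVP.

For the hydrogen member the barrier at M06-2X/def2-TZVP is 13.2 kcal/mol, for the methyl member it is 10.2 kcal/mol, a gap of 3.0 kcal/mol with the methyl member as the lower.

The hydrogen member comes to a barrier of 11.8 kcal/mol at ωB97M-V/def2-TZVP, the methyl member to one of 8.5 kcal/mol, a gap of 3.3 kcal/mol with the methyl member as the lower.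

From M06-2X/def2-TZVP to ωB97M-V/def2-TZVP the hydrogen member's barrier moves by -1.4 kcal/mol and the methyl member's by -1.7 kcal/mol: the gap (the methyl member's barrier less the hydrogen member's) goes from -3.0 kcal/mol to -3.3 kcal/mol and so moves by 0.3 kcal/mol.

Among 1,039 counted pairs that 586 reactions of the class form, a gap moves by 0.3 kcal/mol in the median where a barrier moves by 1.3 kcal/mol (sizes alone), and by 0.5 kcal/mol or less in eight pairs of ten; where the gap is called at M06-2X/def2-TZVP, in 696 pairs, the order holds at ωB97M-V/def2-TZVP in 641, turns in none and is too close to call in 55; this pair is among those counted.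

If a further pair of this class is in question, the gap at M06-2X/def2-TZVP stands for the gap at ωB97M-V/def2-TZVP, give or take 0.5 kcal/mol in eight cases of ten; a single barrier is another matter: its median move, 1.3 kcal/mol, is at least twice the gap's, 0.3 kcal/mol; the 0.5 kcal/mol comes from the spread of the gaps' moves and holds nothing of the error of either level.

For this pair the gap's move is 0.3 kcal/mol: within the 0.5 kcal/mol of eight in ten; the order of the two holds, with the methyl member the lower at M06-2X/def2-TZVP as at ωB97M-V/def2-TZVP.

How often such an estimate holds was counted on some computed cases of the class; for further cases it may hold less often.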